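`C[C:1]#[N+:2][S-:8].C[C:9](C)=[CH:5]CC#N>>C[C:1]1=[N:2][S:8][C:9](C)(C)[C@@H:5]1CC#N`

`C[C:1]#[N+:2][S-:8].C[C:9](C)=[CH:5]c1ccoc1>>C[C:1]1=[N:2][S:8][C:9](C)(C)[C@H:5]1c1ccoc1`

The pair shown is made of two reactions of a single class: from left to right as drawn, a 1,3-dipolar cycloaddition of a nitrile sulfide to an alkene each time.

Both the cyanomethyl member and the 3-furyl member have the same first molecule on the left-hand side: a linear chain of C1, N2 and S8, with a methyl group on C1, a positive formal charge on N2 and a negative formal charge on S8. The second molecule on the left-hand side of each member is an alkene, with C9 carrying two methyl groups and C5 carrying one hydrogen and one further group. The right-hand side of each member is a single uncharged molecule built on a five-membered ring that contains one nitrogen and one sulfur. This ring has two bonds absent from the left-hand side, C1-C5 and S8-C9. Every pair of atoms bonded on the left-hand side stays bonded on the right-hand side. The triple bond C1-N2 drops to a double bond, and the double bond C5-C9 drops to a single bond. The one changed group is the further group on C5, an atom whose bonds change. In the cyanomethyl member it is a cyanomethyl group, attached through its methylene carbon. In the 3-furyl member it is a 3-furyl group, attached through a carbon of the furan ring. On the right-hand side, each group remains on C5, now a ring atom.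

Reaction energies are ranked with their signs, the more negative being the lower, and not ranked at 1.0 kcal/mol or less apart; the same structures, those optimised at B3LYP-D3(BJ)/def2-SVP, are used at both levels; a reaction energy is, for both members, the difference between the separate, relaxed molecules of the two sides, left-hand side subtracted from right-hand side; only the level changes; the reaction energies stay electronic and in the gas phase.

For the reaction energy at B3LYP-D3(BJ)/def2-SVP the calculation returns -42.1 kcal/mol for the cyanomethyl member and -41.0 kcal/mol for the 3-furyl member; the cyanomethyl member's reaction energy is the lower of the two, by 1.1 kcal/mol.

The cyanomethyl member has a reaction energy of -38.1 kcal/mol at B3LYP-D3(BJ)/def2-TZVP, the 3-furyl member one of -37.5 kcal/mol; neither is named as the lower, since 0.6 kcal/mol is too close to call.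

Subtracting the cyanomethyl member's reaction energy from the 3-furyl member's gives the energy of a formal exchange: the 3-furyl member's reaction forwards, the cyanomethyl member's backwards.

Putting B3LYP-D3(BJ)/def2-TZVP in place of B3LYP-D3(BJ)/def2-SVP shifts the cyanomethyl member's reaction energy by +4.0 kcal/mol and the 3-furyl member's by +3.5 kcal/mol; the difference between the two changes by 0.5 kcal/mol, from +1.1 kcal/mol to +0.6 kcal/mol.

The count for this class covers 1,131 pairs built from 621 reactions: this change of level shifts a reaction energy by 3.6 kcal/mol and the difference within a pair by 0.5 kcal/mol, median sizes; in eight pairs out of ten the difference changes by at most 1.1 kcal/mol; of 879 pairs with a lower member at B3LYP-D3(BJ)/def2-SVP, that member is still the lower at B3LYP-D3(BJ)/def2-TZVP in 820, the other one in none, and the call is too close in 59; this pair was itself counted.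

If a further pair from the class is to be judged, the difference at B3LYP-D3(BJ)/def2-SVP serves as the estimate at B3LYP-D3(BJ)/def2-TZVP, to within 1.1 kcal/mol eight times out of ten; the lower member stays the lower in 820 of 879 pairs that can be ranked; one reaction energy alone shifts by 3.6 kcal/mol in the median, at least double the 0.5 kcal/mol of a difference; whether either level is right in itself, these counts do not say.

Held against that rule, this pair's difference changes by 0.5 kcal/mol, within the rule's 1.1 kcal/mol; the ranking that can be given at B3LYP-D3(BJ)/def2-SVP, with the cyanomethyl member lower, is too close to call at B3LYP-D3(BJ)/def2-TZVP.

How often such an estimate holds was counted on some computed cases of the class; for further cases it may hold less often.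

With the geometries unchanged, a better level, ωB97M-V/def2-TZVP, gives reaction energies of -48.9 kcal/mol for the cyanomethyl member and -49.3 kcal/mol for the 3-furyl member.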